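Question: for the step `C/[N+:6]([CH2-:4])=[CH:7]/C.C[CH:3]=[CH2:2]>>C[N:6]1[CH2:4][CH2:2][C@H:3](C)[C@H:7]1C`, how high is the barrier, how long are the two forming bonds at the transition state, and how does that transition state look?

On seeing the structures the forecaster thought of a strongly exothermic step in which no bond would break. A step of that kind should have an early transition state with both forming bonds still long.

The step drawn here, read from left to right, is a 1,3-dipolar cycloaddition of an azomethine ylide to an alkene. Partner A is `[CH2-:4]/[N+:6](C)=[CH:7]\C`, which bears C4, N6 and C7, and partner B is `[CH2:2]=[CH:3]C`, which bears C2 and C3.

In partner A, N6 carries a methyl group and the formal positive charge. C4 is a methylene end with the formal negative charge. C7 bears a methyl group and stands double-bonded to N6. In partner B, C3 bears the methyl group and C2 is the methylene end. The drawn product is a five-membered ring of N6, C4, C2, C3 and C7, with methyl groups on N6, C3 and C7. C7-C3 and C4-C2 are the two new bonds that close this ring. C7-N6 drops to a single bond, and C3-C2 drops to a single bond as well.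

The forecaster reasoned that a ylide with no electron-withdrawing group should have a high frontier orbital. To the forecaster partner A was a very reactive and electron-rich molecule. Partner B would be a plain alkene with a weakly donating methyl group, and the electronic match would be less than ideal. The forecaster concluded that the barrier should still be low.

For the two forming bonds, the forecaster looked at substitution. The forecaster reasoned that the two methylene carbons C4 and C2 could approach closely. The substituted pair C7 and C3 should lag behind. C4-C2 should be the shorter forming bond, and C7-C3 should be the longer one.

Now the energies. The level is ωB97M-V/def2-TZVP//B3LYP-D3(BJ)/def2-SVP in the gas phase, the energies are given in electronic energy and a barrier is counted from the separated molecules, unless something else is named. The step as a whole comes with a reaction energy that comes to -71.4 kcal/mol in electronic energy between the separate, relaxed molecules of the two sides at ωB97M-V/def2-TZVP//B3LYP-D3(BJ)/def2-SVP in the gas phase. As a cross-check on the climb, the calculation offers a barrier that comes to 2.7 kcal/mol in electronic energy above the separated molecules at M06-2X/def2-TZVP//B3LYP-D3(BJ)/def2-SVP in the gas phase. The main figure for the climb is a barrier that comes to 2.9 kcal/mol in electronic energy above the separated molecules at ωB97M-V/def2-TZVP//B3LYP-D3(BJ)/def2-SVP in the gas phase. The blind forecast of 9.0 kcal/mol for the barrier in electronic energy above the separated molecules at ωB97M-V/def2-TZVP//B3LYP-D3(BJ)/def2-SVP in the gas phase was 6.1 kcal/mol too high.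

The frontier orbitals of the two partners come next. Partner A brings the HOMO of partner A at -4.1 eV at B3LYP-D3(BJ)/def2-SVP, and partner B brings the LUMO of partner B at 0.4 eV at B3LYP-D3(BJ)/def2-SVP. The gap from the HOMO of partner A to the LUMO of partner B at B3LYP-D3(BJ)/def2-SVP, 4.5 eV, is smaller than the gap from the HOMO of partner B to the LUMO of partner A at B3LYP-D3(BJ)/def2-SVP, 7.2 eV.

Reaching the transition state costs each partner some energy. The electronic distortion energy of partner A at B3LYP-D3(BJ)/def2-SVP in the gas phase, 8.6 kcal/mol, is larger than that of partner B, 5.4 kcal/mol. Set against that cost stands an electronic interaction energy of -14.3 kcal/mol between the two distorted partners at the transition state at B3LYP-D3(BJ)/def2-SVP in the gas phase.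

Then the geometry. The optimised structure has C7-C3 at 2.41 Å at the transition state; the forecast of 2.40 Å for C7-C3 was 0.01 Å too short, which counts as a hit. Between the two methylene ends the structure has C4-C2 at 2.48 Å. The forecast of 2.25 Å for C4-C2 was 0.23 Å too short. The guess that C4-C2 would be the shorter forming bond does not hold: it is the longer of the two. For scale, the finished ring has C7-C3 at 1.54 Å at the product end of the path and C4-C2 at 1.54 Å.

The remaining question is how the transition state looks, and for that the electrons of the bonds are the measure. Bond orders are Wiberg bond orders in the IAO basis and charges are IAO charges, at B3LYP-D3(BJ)/def2-SVP. The new bonds appear with C7-C3 with a bond order of 0.27 at the transition state and C4-C2 with a bond order of 0.28. Partner A shows C7-N6 with a bond order of 1.30 and C4-N6 with a bond order of 1.31, and partner B shows C3-C2 with a bond order of 1.64. Charge passes between the molecules on the way: partner A has given up 0.14 e of charge at the transition state, and partner B has taken up 0.14 e of charge at the transition state. Along the reaction coordinate, the path has a single stage, and along the path C4-C2 and C7-C3 change together. At the saddle point itself, the two forming bonds have made 26% of their change in bond order on average at the transition state. The blind forecast that the transition state would be early holds: the saddle point is early.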